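`N[c:8]1[cH:2][c:7](O)[nH][cH:1]1`

The bonds to sort out are C7-C1, C7-C2, C8-C2 and C8-C1, in `N[c:8]1[cH:2][c:7](O)[nH][cH:1]1>>N[C:8]1=[CH:2][C@:7]2(O)N[C@H:1]12`. What changes in this step is this: a carbon-carbon bond forms, an aromatic carbon-carbon bond becomes a double bond, two aromatic carbon-carbon bonds become single bonds and two aromatic carbon-nitrogen bonds become single bonds; the class of this step holds steps that start from one molecule, taken from two public data sets and computed anew, that share one pattern of such changes with it. Membership goes by the changing bonds and by which of them share an atom, not by what else the molecule bears; the largest member has 9 non-hydrogen atoms.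

The reactant `N[c:8]1[cH:1][nH][c:7](O)[cH:2]1` is a pyrrole: one five-membered ring that runs C8, C2, C7, nitrogen, C1 and back to C8. The ring nitrogen carries a hydrogen and is bonded to both C7 and C1. C7 bears a hydroxyl group and C8 an amino group, while C2 and C1 carry one hydrogen each. C7 and C1 are the two carbons on either side of the nitrogen, and in the reactant they have no bond to each other. Both sides hold the same atoms, so this is an isomerisation of one molecule. C7-C1 forms, and no bond breaks. C7-C2 drops to a single bond, C8-C1 drops to a single bond, and C8-C2 rises to a double bond. The product `N[C:8]1=[CH:2][C@:7]2(O)N[C@H:1]12` is bicyclic: the new C7-C1 bond is the shared edge of a three-membered ring with the nitrogen and a four-membered ring with C2 and C8. C7 now bears the hydroxyl group at one ring-fusion carbon and C1 its hydrogen at the other, and the amino group stands on the double bond at C8.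

The two barriers are taken from the minimum at the reactant end of the path; one level serves throughout, B3LYP-D3(BJ)/def2-SVP in the gas phase, for geometries and harmonic frequencies too; in this class one molecule passes through the saddle point. To the electronic barrier is added the change in zero-point energy, the energy that a molecule's vibrations keep even at absolute zero. This step's barrier goes from 83.9 kcal/mol in electronic energy to 81.8 kcal/mol with zero-point energy: by -2.1 kcal/mol. 58 of this class's steps give a median correction of -2.4 kcal/mol; their middle four fifths span -2.9 kcal/mol to -1.6 kcal/mol; the step told here lies inside that range. Taking 2.4 kcal/mol off the electronic barrier of each of these steps gave the one with zero-point energy to within 0.8 kcal/mol in at least four cases in five: the margin to keep. For this step the median correction gives 81.5 kcal/mol, the computed barrier 81.8 kcal/mol: a gap of 0.3 kcal/mol, inside the margin.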